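`CC[N:8]=[N+:6]=[N-:5].CS(=O)(=O)/[CH:4]=[CH:1]/C>>CC[N:8]1[N:6]=[N:5][C@H:1](C)[C@H:4]1S(C)(=O)=O`

`CC[N:8]=[N+:6]=[N-:5].C/[CH:4]=[CH:1]/C>>CC[N:8]1[N:6]=[N:5][C@@H:1](C)[C@@H:4]1C`

The pair shown is made of two reactions of a single class: from left to right as drawn, a 1,3-dipolar cycloaddition of an azide to an alkene each time.

The azide is the same on the left-hand side of the methylsulfonyl member and of the methyl member: an ethyl group on N8, then the chain N8, N6, N5, drawn with a positive formal charge on N6 and a negative one on N5. Beside it stands an alkene with a C4-C1 double bond and a methyl group on C1. The right-hand side of each reaction is one molecule without formal charges, a ring of five atoms that runs N8, N6, N5, C1, C4 and back to N8, with C1 and C4 drawn as stereocentres. In both members N8-C4 forms and N5-C1 forms, two bonds that the left-hand side lacks. The double bonds N8-N6 and C4-C1 are gone: N8-N6 drops to a single bond, and C4-C1 drops to a single bond. The one group that is changed sits on C4: a methylsulfonyl group, joined through its sulfur atom, in the methylsulfonyl member, and a methyl group in the methyl member. C4 is itself an atom whose bonds change, so the group stands directly on such an atom on both sides, at an alkene carbon on the left and at the ring carbon bonded to N8 and C1 on the right.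

The structures of reactants and products were optimised once, at B3LYP-D3(BJ)/def2-SVP, and their harmonic frequencies come from that level too; both reaction energies are defined alike: the difference between the separate, relaxed molecules of the two sides, with the left-hand side subtracted; lower means further towards the negative; at 1.0 kcal/mol or less apart, two reaction energies are too close to call; the level B3LYP-D3(BJ)/def2-SVP and the gas phase are common to the four reaction energies; each free energy is that of ideal gases at 1 atm and 298.15 K; both reactions join two molecules into one; the entropy lost with the free motion of two molecules enters only the free energy, with a plus sign. In electronic energy, -33.3 kcal/mol is computed as the reaction energy of the methylsulfonyl member, -29.0 kcal/mol as that of the methyl member; the two differ by 4.3 kcal/mol, with the methylsulfonyl member the lower. The methylsulfonyl member's reaction energy in free energy amounts to -16.4 kcal/mol, the methyl member's to -11.9 kcal/mol; the two differ by 4.5 kcal/mol, with the methylsulfonyl member the lower. The difference, the methyl member's reaction energy less the methylsulfonyl member's, is what a formal exchange would cost or give: the methyl member's reaction forwards together with the methylsulfonyl member's backwards. As the kind of energy changes, the methylsulfonyl member's reaction energy shifts by +16.9 kcal/mol, the methyl member's by +17.1 kcal/mol; the difference between the two changes by 0.2 kcal/mol, from +4.3 kcal/mol to +4.5 kcal/mol. In this class, where 490 pairs of 505 reactions are counted, the median sizes are 17.6 kcal/mol for the shift of a reaction energy and 0.4 kcal/mol for the change of a difference; in eight pairs out of ten the change stays at 0.7 kcal/mol or less; of 350 pairs with a lower member in electronic energy, that member is still the lower in free energy in 320, the other one in 1, and the call is too close in 29; this pair was itself counted. In the case of one more pair from this class, the difference in free energy can be put equal to the one in electronic energy, a rule that is off by 0.7 kcal/mol or less eight times out of ten; of the 350 ranked pairs the ranking survives in 320; one reaction energy alone shifts by 17.6 kcal/mol in the median, at least double the 0.4 kcal/mol of a difference; the accuracy of the harmonic treatment is not what these counts test. This pair: a change of 0.2 kcal/mol in the difference, within the 0.7 kcal/mol that covers eight pairs in ten; and the methylsulfonyl member keeps the lower reaction energy from electronic energy to free energy.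

How often such an estimate holds was counted on some computed cases of the class; for further cases it may hold less often.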